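`C[C@@H]1C(=O)[NH:5][C@@H:1]1[CH3:6]`

Which of C6-H1, C1-H1 and C6-C1 have to be made, and which broken, in `C[C@@H]1C(=O)[NH:5][C@@H:1]1[CH3:6]>>C[C@@H]1C(=O)[NH+:5]=[C-:1]1.[CH4:6]`? This step is classed by the bonds that change in it: a carbon-hydrogen bond forms, a carbon-carbon bond breaks, a carbon-hydrogen bond breaks and a carbon-nitrogen single bond becomes a double bond; the other members are steps that start from one molecule, taken from two public data sets and computed anew, that share this pattern. In the steps of one class the same bonds change and the same ones share an atom; the members have at most 10 non-hydrogen atoms.

C6-H1 forms. C1-H1 and C6-C1 break, and C1-N5 rises to a double bond. H1 and C6 both begin on C1 and end bonded to each other.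

What is the starting molecule? It is a four-membered lactam, `C[C@@H]1C(=O)[NH:5][C@@H:1]1[CH3:6]`. Its ring consists of C1, N5, a carbonyl carbon and a further carbon that bears a methyl group and a hydrogen.

What sits at the reacting atoms? C1 has four neighbours: N5, the methyl-bearing ring carbon, H1 and the methyl carbon C6. N5 has three: C1, the carbonyl carbon and a hydrogen.

What is new in the products? One molecule gives two. The ring compound `C[C@H]1[C-:1]=[NH+:5]C1=O` has a double bond between C1 and N5, with a formal negative charge on C1 and a formal positive charge on N5. The second product is methane, `[CH4:6]`, in which C6 bears the former H1.

What shape do the named atoms take at the saddle point? C1, H1 and C6 form a ring of three atoms there, and N5 lies outside it.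

One level throughout, B3LYP-D3(BJ)/def2-SVP, gas phase, geometries and harmonic frequencies included; in this class one molecule passes through the saddle point; each barrier is taken from the minimum at the reactant end of the path. Vibrations keep half a quantum each even at absolute zero: the zero-point energy; its change on the way to the saddle point goes into the barrier. The electronic barrier of this step, 87.4 kcal/mol, becomes 82.4 kcal/mol with zero-point energy: the correction amounts to -5.0 kcal/mol. Over 89 counted steps of the class: a median correction of -5.0 kcal/mol, -5.6 kcal/mol to -4.2 kcal/mol for four in five; this step's correction lies inside that range. With 5.0 kcal/mol taken off, the electronic barrier met the barrier with zero-point energy within 0.8 kcal/mol in at least four of five counted steps; the same serves for a further step of the class. Here: 87.4 kcal/mol less 5.0 kcal/mol leaves 82.4 kcal/mol, against 82.4 kcal/mol computed: 0.0 kcal/mol apart, inside the margin.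

How often such an estimate holds was counted on some computed cases of the class; for further cases it may hold less often.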